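Bonds to make and break in `[H]/N=[C:2](/[C:1](O)=[O:4])[C:9](=C)N>>C=[C:9](N)[O:4][C:1](O)=[C:2]=N`: C9-O4 forms and C2-C9 breaks. C1-C2 rises to a double bond and C1-O4 drops to a single bond. C2 keeps its double bond to nitrogen, so in the product C2 carries two double bonds. Read off the drawing, the carbon C9 moves from C2 onto the oxygen O4 of the acid group. C1 keeps its hydroxyl group, and the amino group and the methylene end stay on C9. At the saddle point the reacting atoms form a ring of four atoms.

The saddle point and the minima on both sides were optimised at B3LYP-D3(BJ)/def2-SVP; every other level in these notes is a single point on those structures. So, to keep for later: how high is this one saddle point at each level? What is the energy between the two ends of the path at each? And how far does each barrier sit from the value at the level of the geometry?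

What follows is electronic energy at B3LYP-D3(BJ)/def2-SVP in the gas phase wherever nothing else is named, with each barrier counted from the minimum at the reactant end of the path. Starting from the optimised structures, the calculation gives a barrier of 93.2 kcal/mol in electronic energy above the minimum at the reactant end of the path at B3LYP-D3(BJ)/def2-SVP in the gas phase. Next in line comes a barrier of 92.9 kcal/mol in electronic energy above the minimum at the reactant end of the path at B3LYP/def2-SVP//B3LYP-D3(BJ)/def2-SVP in the gas phase. The third entry for this saddle point is a barrier of 98.4 kcal/mol in electronic energy above the minimum at the reactant end of the path at M06-2X/def2-TZVP//B3LYP-D3(BJ)/def2-SVP in the gas phase. The fourth entry is a barrier of 96.8 kcal/mol in electronic energy above the minimum at the reactant end of the path at ωB97M-V/def2-TZVP//B3LYP-D3(BJ)/def2-SVP in the gas phase.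

Now the two ends of the path, the reactant with its acid group and the product with its new carbon-oxygen link. Between them lies a 52.2 kcal/mol reaction energy in electronic energy between the minima at the two ends of the path at B3LYP-D3(BJ)/def2-SVP in the gas phase. Next comes a 51.1 kcal/mol reaction energy in electronic energy between the minima at the two ends of the path at B3LYP/def2-SVP//B3LYP-D3(BJ)/def2-SVP in the gas phase. The third entry is a 49.8 kcal/mol reaction energy in electronic energy between the minima at the two ends of the path at M06-2X/def2-TZVP//B3LYP-D3(BJ)/def2-SVP in the gas phase. The fourth entry is a 52.4 kcal/mol reaction energy in electronic energy between the minima at the two ends of the path at ωB97M-V/def2-TZVP//B3LYP-D3(BJ)/def2-SVP in the gas phase.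

Back to the barrier, this time as shifts against the level of the geometry. The dispersion term comes up for its own note: at B3LYP-D3(BJ)/def2-SVP, in electronic energy, the D3(BJ) dispersion term moves the barrier, counted from the minimum at the reactant end of the path, by 0.3 kcal/mol, which counts as about the same. For the third entry, going from B3LYP-D3(BJ)/def2-SVP to M06-2X/def2-TZVP//B3LYP-D3(BJ)/def2-SVP, in electronic energy in the gas phase, raises the barrier, counted from the minimum at the reactant end of the path, by 5.2 kcal/mol. For the fourth entry, going from B3LYP-D3(BJ)/def2-SVP to ωB97M-V/def2-TZVP//B3LYP-D3(BJ)/def2-SVP, in electronic energy in the gas phase, raises the barrier, counted from the minimum at the reactant end of the path, by 3.6 kcal/mol.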